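Student: When someone quotes "the barrier" of a step, which number is that, and how many numbers can one saddle point have?

Tutor: Let us begin with the bonds, on one concrete step, `C[C:6]1=[C:1](c2ccc(C(F)(F)F)cc2)[O:5][C:8](=[O:10])[C:4]1=[O:7]>>C[C:6]([C:1](c1ccc(C(F)(F)F)cc1)=[O:5])=[C:4]=[O:7].[C-:8]#[O+:10]`. Two bonds have to break, O5-C8 and C8-C4, and none forms. Now look at what those two bonds hold. The reactant is a five-membered ring. Atom C8 sits in that ring between O5 and C4, and it carries O10. With O5-C8 and C8-C4 gone, C8 leaves with O10 as carbon monoxide, C8-O10 rises to a triple bond, and the ring is open. The atoms left behind rearrange as drawn. O5-C1 rises to a double bond. C4-C6 rises to a double bond. C6-C1 drops to a single bond. C1 keeps its benzene ring with the trifluoromethyl group, and C6 keeps its methyl group. The step drawn here, read from left to right, is a loss of carbon monoxide from a furan-2,3-dione to an alpha-oxoketene.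

So we know both ends of the step, and three questions are open. How high is the saddle point between them? What happens to that height when the structures stay fixed and the energy is evaluated another way? And where does the path end?

For a height we need a convention. What follows is electronic energy at ωB97M-V/def2-TZVP on geometries from B3LYP-D3(BJ)/def2-SVP in the gas phase wherever nothing else is named, with each barrier counted from the reactant at its lowest located minimum. On that convention, the calculation gives a barrier of 32.6 kcal/mol in electronic energy above the reactant at its lowest located minimum at ωB97M-V/def2-TZVP//B3LYP-D3(BJ)/def2-SVP in the gas phase.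

That is your first number. Now hold the saddle point and the minima exactly where they are, and evaluate the energy again by other methods. The barrier in electronic energy above the reactant at its lowest located minimum in the gas phase, always with the saddle point and the minima on both sides as optimised at B3LYP-D3(BJ)/def2-SVP, comes to 35.0 kcal/mol at B3LYP-D3(BJ)/def2-SVP, 30.7 kcal/mol at B3LYP-D3(BJ)/def2-TZVP, 38.5 kcal/mol at PBE0-D3(BJ)/def2-TZVP and 32.6 kcal/mol at ωB97M-V/def2-TZVP. Every one of these figures belongs to the same saddle point.

Next, take the method that produced the geometries as the reference, and read each shift from there. For the first comparison, in electronic energy in the gas phase, the change from B3LYP-D3(BJ)/def2-SVP to B3LYP-D3(BJ)/def2-TZVP//B3LYP-D3(BJ)/def2-SVP lowers the barrier, counted from the reactant at its lowest located minimum, by 4.3 kcal/mol. For the second, in electronic energy in the gas phase, the change from B3LYP-D3(BJ)/def2-SVP to PBE0-D3(BJ)/def2-TZVP//B3LYP-D3(BJ)/def2-SVP raises the barrier, counted from the reactant at its lowest located minimum, by 3.5 kcal/mol.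

That leaves the third question, the end of the path, where `CC(=C=O)C(=O)c1ccc(C(F)(F)F)cc1` and `[C-]#[O+]` stand apart. The step costs a reaction energy of 16.5 kcal/mol in electronic energy between the minima at the two ends of the path at ωB97M-V/def2-TZVP//B3LYP-D3(BJ)/def2-SVP in the gas phase. The same path shows a reaction energy of 24.8 kcal/mol in electronic energy between the minima at the two ends of the path at B3LYP-D3(BJ)/def2-SVP in the gas phase.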